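In `C=C/[CH:1]=[N+:4](/C)[O-:6].C[N:8]=[CH2:2]>>C=C[C@H:1]1[N:4](C)[O:6][CH2:2][N:8]1C`, the bonds to be made are C1-N8 and O6-C2, and no bond has to be broken outright. As drawn, from left to right, this step is a 1,3-dipolar cycloaddition of a nitrone to an imine. C1-N8 joins the nitrone carbon to the imine nitrogen, and O6-C2 joins the nitrone oxygen to the methylene end of the imine. C1-N4 drops to a single bond, and N8-C2 drops to a single bond. The nitrone bears a vinyl group and one hydrogen on C1 and a methyl group on N4; N4 carries the formal positive charge and O6 the formal negative charge. The imine bears a methyl group on N8 and two hydrogens on C2. The product is an uncharged ring of five atoms, in the sequence C1, N4, O6, C2, N8. C1 is a stereocentre in it, with hydrogen, the vinyl group, N4 and N8 as its four different substituents. Nothing was optimised in a solvent model: the gas-phase geometries are kept, and the energy in such a model is computed on them as they are; the barriers told here are electronic energies, all at B3LYP-D3(BJ)/def2-SVP; each barrier stands above the separated molecules. This step's barrier is 12.0 kcal/mol in the gas phase and 14.7 kcal/mol in a conductor-like polarizable continuum model of acetonitrile: the change of medium shifts the barrier by +2.7 kcal/mol. In the class as counted, 63 steps, the shift of the barrier has +3.7 kcal/mol as its median and +2.4 kcal/mol to +4.8 kcal/mol as the span of eight in ten; this step, itself counted, lies within that span. If a further step of this class is in question, add 3.7 kcal/mol to its barrier in the gas phase to estimate the one in the conductor-like model of acetonitrile, in most cases within 1.3 kcal/mol, the farthest that the span runs from its median; what the margin covers is the shift's spread among the counted steps, not a model's error. With this step's own numbers the rule reads 12.0 kcal/mol plus 3.7 kcal/mol, or 15.7 kcal/mol, beside 14.7 kcal/mol computed in the conductor-like model of acetonitrile; the gap, 1.0 kcal/mol, lies inside the margin; without the 3.7 kcal/mol of the rule the gap is 2.7 kcal/mol.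

How often such an estimate holds was counted on some computed cases of the class; for further cases it may hold less often.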